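Two partners meet here. In `COc1ccc([C:3]#[N+:6][CH2-:2])cc1` the carbon C3 carries a methoxyphenyl group and is bonded to N6, and N6 is bonded to C2, a bare methylene end. In `FC(F)(F)[CH:4]=[CH2:1]` the double bond runs between C4, which bears the trifluoromethyl group, and C1, a methylene end with no group on it. C3 and C4 are thus the substituted carbons of the two partners.

Which bonds can form? C3 and C2 each need a new bond to one alkene carbon, and the two paths differ in the pairing. The substituted carbon at substituted carbon path runs `COc1ccc([C:3]#[N+:6][CH2-:2])cc1.FC(F)(F)[CH:4]=[CH2:1]>>COc1ccc([C:3]2=[N:6][CH2:2][CH2:1][C@H:4]2C(F)(F)F)cc1`. On it, C3-C4 and C2-C1 form. The substituted carbon at unsubstituted carbon path runs `COc1ccc([C:3]#[N+:6][CH2-:2])cc1.FC(F)(F)[CH:4]=[CH2:1]>>COc1ccc([C:3]2=[N:6][CH2:2][C@H:4](C(F)(F)F)[CH2:1]2)cc1`. On it, C3-C1 and C2-C4 form. On both paths C4-C1 drops to a single bond and C3-N6 to a double bond, and each product holds a five-membered ring. In `COc1ccc([C:3]2=[N:6][CH2:2][CH2:1][C@H:4]2C(F)(F)F)cc1` the trifluoromethyl group sits on the ring carbon bonded to C3, the carbon double-bonded to N6. In `COc1ccc([C:3]2=[N:6][CH2:2][C@H:4](C(F)(F)F)[CH2:1]2)cc1` it sits on the ring carbon bonded to C2.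

Which pairing should have the lower barrier, judged from the structures alone? The forecaster reasoned that C3 would be the nucleophilic centre of the dipole and that C2 would be its less reactive end. The forecaster thought that the empty orbital of the alkene would be concentrated on C1 and that C4 would bear the smaller coefficient. The forecaster argued that joining C3 to C4 would mismatch the orbital coefficients. The forecaster expected that the substituted carbon at unsubstituted carbon path would have the lower barrier.

Energies are given in electronic energy at ωB97M-V/def2-TZVP//B3LYP-D3(BJ)/def2-SVP in the gas phase, unless something else is named, and a barrier is counted from the separated molecules. On the two barriers, the blind forecast that the substituted carbon at unsubstituted carbon path would have the lower barrier does not hold: the barrier in electronic energy above the separated molecules at ωB97M-V/def2-TZVP//B3LYP-D3(BJ)/def2-SVP in the gas phase on the substituted carbon at substituted carbon path, 1.0 kcal/mol, and that on the substituted carbon at unsubstituted carbon path, 0.4 kcal/mol, are about the same.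

How wide is the gap between the paths? The barrier in electronic energy above the separated molecules at ωB97M-V/def2-TZVP//B3LYP-D3(BJ)/def2-SVP in the gas phase of the substituted carbon at unsubstituted carbon path and that of the substituted carbon at substituted carbon path lie 0.6 kcal/mol apart, which counts as about the same. In the calculation, the substituted carbon at unsubstituted carbon path and the substituted carbon at substituted carbon path lie too close to name a winner.

What do the two transition states look like? Bond orders are Wiberg bond orders in the IAO basis and charges are IAO charges, at B3LYP-D3(BJ)/def2-SVP. As computed, the transition state is early in both paths. Within each pair of forming bonds, C2-C1 and C3-C4 are about equally far along at the transition state of the substituted carbon at substituted carbon path, and C3-C1 and C2-C4 are about equally far along at the transition state of the substituted carbon at unsubstituted carbon path. Across the pair of paths, the two paths are about the same in the mean share of their change in bond order that the two forming bonds have made, the charge on C3, the charge on C2 and the synchronicity, all at the transition state.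

The alkene carbons remain to be looked at. They carry -0.22 e on C4 at the transition state of the substituted carbon at substituted carbon path and -0.29 e on C1. Their counterparts carry -0.27 e on C1 at the transition state of the substituted carbon at unsubstituted carbon path and -0.25 e on C4.

What of the two products? For `COc1ccc(C2=NCC[C@H]2C(F)(F)F)cc1` and `COc1ccc(C2=NC[C@H](C(F)(F)F)C2)cc1`, the reaction energy in electronic energy between the separate, relaxed molecules of the two sides at ωB97M-V/def2-TZVP//B3LYP-D3(BJ)/def2-SVP in the gas phase on the substituted carbon at unsubstituted carbon path, -81.6 kcal/mol, is lower than that on the substituted carbon at substituted carbon path, -79.1 kcal/mol.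

How far does the gap hang on the method? The barrier in electronic energy above the separated molecules at B3LYP-D3(BJ)/def2-SVP in the gas phase on the substituted carbon at substituted carbon path, -2.9 kcal/mol, and that on the substituted carbon at unsubstituted carbon path, -3.0 kcal/mol, are about the same.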